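The 2-fluorophenyl member: `O=[S@@:4]1[CH2:6][C:9](c2ccccc2F)=[CH:7][CH2:8][O:1]1>>O=[S:4]=[O:1].Fc1ccccc1[C:9](=[CH2:6])[CH:7]=[CH2:8]`. The hydrogen member: `O=[S@@:4]1[CH2:6][CH:9]=[CH:7][CH2:8][O:1]1>>O=[S:4]=[O:1].[CH2:6]=[CH:9][CH:7]=[CH2:8]`.

The two reactions shown share their class: either one, taken from left to right as drawn, is a retro-hetero-Diels-Alder loss of sulfur dioxide from a sultine to a diene.

The two left-hand structures differ at one position: C9 bears a 2-fluorophenyl group in the 2-fluorophenyl member and a hydrogen atom in the hydrogen member. On the left-hand side of each reaction stands one molecule, a sultine whose six-membered ring is made of S4, C6, C9, C7, C8 and O1, with a double bond between C9 and C7. On the right-hand side stand two molecules: sulfur dioxide, which holds S4 and O1, and a diene with the open carbon chain C6, C9, C7, C8. Between the two sides, and alike in both members, C6-S4 is lost and C8-O1 is lost. C6-C9 rises to a double bond, C7-C8 rises to a double bond, O1-S4 rises to a double bond, and C9-C7 drops to a single bond. The changed group stands on C9 on both sides, and so on an atom whose bonds change, as an end of C6-C9 and of C9-C7. C9 is also the neighbour of C6, an end of a lost bond. In the 2-fluorophenyl group, the fluorine sits on the ring carbon next to the one bound to C9.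

Structures are not part of the comparison: reactants and products are those of B3LYP-D3(BJ)/def2-SVP, and so are the harmonic frequencies; two reaction energies within 1.0 kcal/mol of each other are too close to call; otherwise the more negative one is named as the lower; one definition serves both members: right-hand side less left-hand side, taken between the separate, relaxed molecules of the two sides; what is compared throughout is the reaction energy at B3LYP-D3(BJ)/def2-SVP in the gas phase; free energy is meant at 298.15 K, with each molecule as an ideal gas at 1 atm; one molecule ends as two in both reactions: translation and rotation are gained at the cost of vibration, a gain of entropy that the free energy counts and the electronic energy does not.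

The 2-fluorophenyl member's reaction energy in electronic energy amounts to 17.2 kcal/mol, the hydrogen member's to 14.4 kcal/mol; the hydrogen member's reaction energy is the lower of the two, by 2.8 kcal/mol.

In free energy, 0.8 kcal/mol is computed as the reaction energy of the 2-fluorophenyl member, -1.6 kcal/mol as that of the hydrogen member, so that the hydrogen member lies 2.4 kcal/mol lower.

The difference, the hydrogen member's reaction energy less the 2-fluorophenyl member's, is what a formal exchange would cost or give: the hydrogen member's reaction forwards together with the 2-fluorophenyl member's backwards.

The shifts from electronic energy to free energy are -16.4 kcal/mol (the 2-fluorophenyl member) and -16.0 kcal/mol (the hydrogen member); with its sign, the difference is -2.8 kcal/mol before and -2.4 kcal/mol after the change, 0.4 kcal/mol apart.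

In this class, where 240 pairs of 221 reactions are counted, one reaction energy shifts by 16.3 kcal/mol and a pair's difference by 0.4 kcal/mol (median sizes); in eight pairs out of ten the difference changes by 0.7 kcal/mol at most; of 132 pairs with a lower member in electronic energy, that member is still the lower in free energy in 121, the other one in none, and the call is too close in 11; this pair was itself counted.

If a further pair from the class is to be judged, the difference in electronic energy is kept as the estimate in free energy, with 0.7 kcal/mol either way covering eight cases out of ten; the ranking is kept in 121 of 132 ranked pairs; one reaction energy alone shifts by 16.3 kcal/mol in the median, at least double the 0.4 kcal/mol of a difference; the counts compare one setting with the other and give no verdict on the harmonic treatment.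

Held against that rule, this pair's difference changes by 0.4 kcal/mol, within the rule's 0.7 kcal/mol; and the hydrogen member keeps the lower reaction energy from electronic energy to free energy.

How often such an estimate holds was counted on some computed cases of the class; for further cases it may hold less often.

Oxidised sulfur needs a larger basis than def2-SVP. On the same geometries the more reliable ωB97M-V/def2-TZVP gives electronic reaction energies of +10.7 kcal/mol for the 2-fluorophenyl member and +8.8 kcal/mol for the hydrogen member. In free energy that makes -5.7 kcal/mol for the 2-fluorophenyl member, which is downhill, not uphill.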